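The question is how high the barrier of `CC(=O)C[S:7]C.C/C=C/[CH2:9][Cl:8]>>C/C=C/[CH2:9][S@+:7](C)CC(C)=O.[Cl-:8]` stands and what its transition state looks like. Whoever forecast this step could see the structures, the bonds that change, the level, the medium and what was asked, and no number of the calculation. The step drawn here, read from left to right, is a bimolecular alkylation of a sulfide by an alkyl halide to a sulfonium salt. Partner A is `C[S:7]CC(C)=O`, which bears S7, and partner B is `C/C=C/[CH2:9][Cl:8]`, which bears Cl8 and C9. In partner A, S7 carries a methyl group and a methylene group that leads to a ketone. In partner B, C9 is the methylene end of a chain with a carbon-carbon double bond next to it, and C9 carries Cl8. S7-C9 forms, C9-Cl8 breaks, and the drawn products are a sulfonium cation and a chloride anion. S7 ends with three carbon neighbours and a positive formal charge.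

The forecaster pictured S7 attacking C9 on the side opposite Cl8 in one concerted event. The forecaster reasoned that the double bond next to C9 should stabilise the charge at that centre and ease the substitution. It thought that the ketone should slightly reduce the nucleophilicity of sulfur. It judged sulfur to remain a soft nucleophile that would suit a leaving group like chloride. From these effects the forecaster guessed a figure for the barrier above the encounter complex. The forecaster expected C9-Cl8 to be strongly stretched at the transition state and S7-C9 to be still long there. It reasoned that the two bonds would be similarly extended. The forecaster concluded that the transition state should be central.

The geometry comes first, and the breaking bond is the place to start. The calculation opens with C9-Cl8 measuring 1.86 Å at the reactant end of the path and arrives at C9-Cl8 measuring 2.60 Å at the transition state. The forecast of 2.35 Å for C9-Cl8 is 0.25 Å shorter than the calculated value. The forming bond comes next. Its end point is S7-C9 measuring 1.86 Å at the product end of the path, and the optimised structure has S7-C9 measuring 2.66 Å at the transition state. The forecast of 2.45 Å for S7-C9 is 0.21 Å shorter than the calculated value. The line of attack at C9 is given by an angle S7-C9-Cl8 of 158° at the transition state.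

The bond orders are of Wiberg's kind, in the IAO basis and the charges are IAO charges, at B3LYP-D3(BJ)/ma-def2-SVP (with p functions on hydrogen). The calculation finds S7-C9 with a bond order of 0.27 at the transition state and C9-Cl8 with a bond order of 0.27. As a share of the whole change, S7-C9 has made 29% of its change in bond order, while C9-Cl8 has made 71% of its change in bond order. The two forming and breaking bonds have made 50% of their change in bond order on average. The path has a synchronicity of 0.58 at the transition state. Concerning the position of the saddle point, the blind forecast that the transition state would be central holds: the saddle point is central. At the transition state, S7-C9 is less advanced than C9-Cl8. Along the path C9-Cl8 changes before S7-C9. As for the course of the path, the path runs in two stages through a single transition state, with no minimum between them.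

The charges complete the description of the two reacting ends. The sulfur end goes from S7 with a charge of 0.08 e at the reactant end of the path to S7 with a charge of 0.26 e at the transition state. The chlorine end goes from Cl8 with a charge of -0.21 e at the reactant end of the path to Cl8 with a charge of -0.77 e at the transition state. Between the two molecules, partner A has given up 0.24 e of charge at the transition state, and partner B has taken up 0.24 e of charge at the transition state.

Energies close the answer. Barriers are counted from the complex of the two partners; unless something else is named they are given in electronic energy, in a conductor-like polarizable continuum model of acetonitrile, at ωB97M-V/def2-TZVP//B3LYP-D3(BJ)/ma-def2-SVP (with p functions on hydrogen); the geometries were optimised in that medium too. The cost of reaching this geometry can be split between the partners. The 0.1 kcal/mol of electronic energy to distort partner A, the 15.5 kcal/mol of electronic energy to distort partner B and the electronic interaction energy of -9.6 kcal/mol between them add up to the barrier of 6.0 kcal/mol in electronic energy above the separated molecules at B3LYP-D3(BJ)/ma-def2-SVP (with p functions on hydrogen) in a conductor-like polarizable continuum model of acetonitrile. The electronic distortion energy of partner B at B3LYP-D3(BJ)/ma-def2-SVP (with p functions on hydrogen) in a conductor-like polarizable continuum model of acetonitrile, 15.5 kcal/mol, is larger than that of partner A, 0.1 kcal/mol. The step ends with a reaction energy of -2.4 kcal/mol in electronic energy between the minima at the two ends of the path at ωB97M-V/def2-TZVP//B3LYP-D3(BJ)/ma-def2-SVP (with p functions on hydrogen) in a conductor-like polarizable continuum model of acetonitrile. The answer to the opening question is a 21.1 kcal/mol barrier in electronic energy above the complex of the two partners at ωB97M-V/def2-TZVP//B3LYP-D3(BJ)/ma-def2-SVP (with p functions on hydrogen) in a conductor-like polarizable continuum model of acetonitrile. The blind forecast of 20.0 kcal/mol for the barrier in electronic energy above the complex of the two partners at ωB97M-V/def2-TZVP//B3LYP-D3(BJ)/ma-def2-SVP (with p functions on hydrogen) in a conductor-like polarizable continuum model of acetonitrile lies 1.1 kcal/mol under the calculated value and counts as a hit.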